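Start with what you can read off the drawing, the groups on and beside the atoms that react: `CC(=O)c1ccc([C:1]2=[CH:8][C:3](=O)[C@H:7]2C)cc1>>CC(=O)c1ccc(/[C:1]([CH:8]=[C:3]=O)=[CH:7]/C)cc1`. As drawn, from left to right, this step is an electrocyclic ring opening of a cyclobutenone to a vinylketene. What does the left-hand molecule hold? You have a four-membered ring of C1, C8, C3 and C7. C1 carries a para-acetylphenyl group and is joined by a double bond to C8, which carries one hydrogen. C3 is the carbonyl carbon of the ring, bonded to C8 on one side and to C7 on the other. C7 carries one hydrogen and one methyl group, and it is the stereocentre of the molecule as drawn. Which bond goes? C3-C7 breaks. And the bonds around it? C3-C8 rises to a double bond, and C3 then has two double bonds, one to C8 and one to its oxygen. C1-C7 rises to a double bond. C8-C1 drops to a single bond. What do you see on the right-hand side? An open chain with C1 as its branch point, C7 on one arm, and C8 and C3 on the other. The drawing places the methyl group on C7 trans to the para-acetylphenyl group on C1, across the new double bond. A solvent model enters by single points alone, on the geometries optimised in the gas phase; barriers are heights above the reactant at its lowest located minimum; the level is B3LYP-D3(BJ)/def2-SVP throughout, and the kind of energy is electronic. For this step the calculation gives a barrier of 28.5 kcal/mol in the gas phase and of 30.6 kcal/mol in a conductor-like polarizable continuum model of acetonitrile: a change of +2.1 kcal/mol. In the class as counted, 919 steps, the same change of medium shifts the barrier by +1.4 kcal/mol in the median, and by +0.4 kcal/mol to +2.1 kcal/mol in eight of ten; this step belongs to those counted and lies at the upper edge of that span. With a further step of the class in view, the barrier in the gas phase plus 1.4 kcal/mol serves as the estimate of the one in the conductor-like model of acetonitrile; that estimate has a margin of 1.0 kcal/mol, the farthest that the span runs from its median; the margin is on the shift alone, not on how true the continuum model is; with 1.0 kcal/mol of margin on 1.4 kcal/mol, eight cases of ten share the sign of the shift, while its size runs from +0.4 kcal/mol to +2.1 kcal/mol. With this step's own numbers the rule reads 28.5 kcal/mol plus 1.4 kcal/mol, or 29.9 kcal/mol; the barrier computed in the conductor-like model of acetonitrile is 30.6 kcal/mol, so that 0.7 kcal/mol lies between the two, inside the margin; the barrier in the gas phase, left as it is, lies 2.1 kcal/mol from the value computed in the conductor-like model of acetonitrile.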